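`[Rh+2:3]<-1<-2<-3<-4(<-[cH]5[cH-]1[cH]4[cH]2[cH]53)([O:1]C(=[O:5])C)<-[n:2]1nc2c(C(C)(OC2(C)C)C)[n+]([O-])c1-c1ccc(c[cH:6]1)C>>[Rh+2:3]<-1<-2<-3<-4<-5(<-[cH]6[cH-]5[cH]2[cH]3[cH]64)(<-[O:1]=C(C)[OH:5])[c:6]2cc(ccc2-c2[n+](c3C(C)(C)OC(C)(c3n[n:2]21)C)[O-])C`

I start at the methyl on the benzene ring and walk around that ring to C6, which carries H6. The neighbouring ring carbon links to a six-membered ring with three nitrogens. One of those nitrogens bears an oxide oxygen, and a five-membered ring containing an oxygen is fused on the far edge. N2 belongs to the six-membered ring, and it sits on Rh3. I have reached the metal. In the starting complex Rh3 carries cyclopentadienyl and acetate. O1 is the acetate oxygen on the metal, and O5 is the other oxygen, at the end of the arm. As drawn, the step is a metalation of an aromatic carbon by rhodium, with the proton passed to a bound carboxylate. By the drawing, Rh3-C6 and H6-O5 form, and C6-H6 breaks. In the end drawing I count a new five-membered ring: Rh3, C6, two carbons and N2. The acetate now holds the former H6 on O5 and stays on the metal through O1. Behind both energies and geometries stands OrbMol v2, which is a neural network potential. How far does C6 travel to reach the metal? Though it is not drawn, at the start C6 is in contact with Rh3. Rh3-C6 moves from 2.50 Å in the reactant form to 2.21 Å at the transition state and to 2.02 Å in the product form. How does H6 cross from carbon to oxygen? C6-H6 is 1.08 Å in the reactant form and 1.26 Å at the saddle point. H6-O5 goes from 1.42 Å at the transition state to 0.98 Å in the product form. The angle C6-H6-O5 measures 165° in the transition structure. What happens to the other contacts around Rh3? Rh3-N2 passes from 2.08 Å in the reactant form to 2.07 Å at the saddle and to 2.06 Å in the product form. In the reactant form Rh3-O1 is 2.02 Å, at the transition state 2.05 Å, in the product form 2.14 Å. The angle N2-Rh3-C6 goes from 77° at the saddle to 79° in the product form. The angle O1-Rh3-C6 measures 101° at the saddle point. What does the step cost, and where does it finish? OrbMol v2 imitates ωB97M-V/def2-TZVPD; a small network trained at this level on like steps corrected the electronic energies. Zero-point energy is left out of the electronic energies, while a hydrogen moves in this step. Gas-phase electronic energy is meant, measured from the starting form. I read a 4.8 kcal/mol barrier going forward. A single starting conformer stands behind the barrier. The barrier counts from the form with a free carboxylate arm, not from the chelate. The step ends 18.0 kcal/mol below its start. The product form faces a barrier that comes to 22.8 kcal/mol for the way back. The complex is a singly charged cation, treated without a counterion. This is a single step of the cycle, from a complex treated as already formed.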